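What can be read off the drawings before any number is asked for? The first partner, `F[C:9](=[CH2:2])[CH:3]=[O:5]`, carries a fluorine on C9 and a formyl group made of C3 and O5; C2 is its unsubstituted methylene end. The second partner, `CCO[CH:7]=[CH2:8]`, has an ethoxy group on C7, and C8 is its methylene end. The product `CCO[C@H:7]1[O:5][CH:3]=[C:9](F)[CH2:2][CH2:8]1` is a six-membered ring. Two bonds form, C2-C8 and O5-C7. In the drawings C2-C9 drops to a single bond, C3-O5 drops to a single bond, C8-C7 drops to a single bond, and C9-C3 rises to a double bond. The reacting atoms form a ring of six atoms at the transition state, and its shape is endo.

What would one expect from the structures alone? The forecaster reasoned that fluorine and the formyl group pull electron density out of the first partner, while the ethoxy group was thought to push density toward C8. It reasoned that C8 would therefore reach for C2, and that positive charge growing on C7 could be carried by the ethoxy group, so that O5 should bond later. The forecaster thought that the partners are electronically matched, so the barrier should lie under that of an unactivated carbon analogue. It expected the saddle point to come early, since the polar stabilisation should let the system pass it with the ring still unfinished. The forecaster judged that a charge-separated species would be no minimum in the gas phase, so the path should run in one stage.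

Now the questions need numbers, and numbers need a convention: what follows is electronic energy at B3LYP-D3(BJ)/def2-SVP in the gas phase wherever nothing else is named, with each barrier counted from the complex of the two partners. Also, the bond orders are of Wiberg's kind, in the IAO basis.

How high is the climb? The calculation finds a barrier of 16.0 kcal/mol in electronic energy above the complex of the two partners at B3LYP-D3(BJ)/def2-SVP in the gas phase. Beside it stands a barrier of 22.1 kcal/mol in electronic energy above the complex of the two partners at ωB97M-V/def2-TZVP//B3LYP-D3(BJ)/def2-SVP in the gas phase. On the height, the blind forecast of 21.0 kcal/mol for the barrier in electronic energy above the complex of the two partners at B3LYP-D3(BJ)/def2-SVP in the gas phase was 5.0 kcal/mol too high.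

Where on the path does the saddle point stand? By the computed path, the transition state lies at 36% of the stretch of the path in which the bonds change. The blind forecast that the transition state would be early holds: judged by how far the bond changes have come, the transition state is early.

What do the two new bonds look like once the summit has been passed? Look at both contacts side by side: at 51% of the stretch of the path in which the bonds change the electronic energy at B3LYP-D3(BJ)/def2-SVP in the gas phase is 12.9 kcal/mol above the complex of the two partners, with C2-C8 at 1.68 Å (bond order 0.82), O5-C7 at 2.40 Å (0.27).

Which of the two contacts changes when? Concerning the sequence, the blind forecast that C2-C8 would change before O5-C7 along the path holds: along the path C2-C8 changes before O5-C7.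

Is there a resting place anywhere between the ends? As to the form of the path, the forecast that the path would run in one stage holds: the path runs in one stage.

What remains to be checked is the product end, where both contacts of the ring can be inspected again: at 98% of the stretch of the path in which the bonds change the electronic energy at B3LYP-D3(BJ)/def2-SVP in the gas phase is 11.7 kcal/mol below the complex of the two partners, with C2-C8 at 1.55 Å (bond order 0.98), O5-C7 at 1.61 Å (0.80).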